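Which bonds have to be made and broken in `CC[n:6]1[n:9][c:5](C2CCCC2)[o:4][c:1]1=O>>CC[N-:6][N+:9]#[C:5]C1CCCC1.O=[C:1]=[O:4]`? As drawn, from left to right, this step is a loss of carbon dioxide from a 1,3,4-oxadiazol-2(3H)-one to a nitrile imine.

Start with the reactant: what is it? A five-membered ring of N6, N9, C5, O4 and C1, in which the two nitrogens are neighbours. N6 carries the ethyl group and C5 carries the cyclopentyl group. C1 stands between N6 and O4 and carries a carbonyl oxygen outside the ring.

Which ring bonds have to go? Two of them: C5-O4 breaks, and N6-C1 breaks. Does any new bond form between atoms that were apart? None does, as drawn. The two cuts open the ring and part it into two molecules, one with C1 and O4, the other with N6, N9 and C5.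

What is new in each? In the small molecule, C1-O4 rises to a double bond, and C1 now bears two double bonds to oxygen. In the open chain, C5 bears the cyclopentyl group and a triple bond to N9. N9 has a formal positive charge, and N6, with its ethyl group, has a formal negative charge.

The two barriers told here count from the reactant at its lowest located minimum; in this class one molecule passes through the saddle point; all at B3LYP-D3(BJ)/def2-SVP in the gas phase, the geometries and harmonic frequencies too. Zero-point energy is what a molecule's vibrations keep at absolute zero; a barrier takes in its change from starting point to saddle point. -3.0 kcal/mol: that is the correction of this step, whose barrier is 51.6 kcal/mol in electronic energy and 48.6 kcal/mol with zero-point energy. 92 steps of the class are counted: their median correction is -3.3 kcal/mol, and four of five run from -3.6 kcal/mol to -3.0 kcal/mol; this step's correction lies at the upper end of that range. To estimate a further step of this class, take 3.3 kcal/mol off its electronic barrier and expect to be within 0.3 kcal/mol, as for at least four in five counted steps. On this step the rule predicts 48.3 kcal/mol, the calculation finds 48.6 kcal/mol, 0.3 kcal/mol away, inside the margin.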